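What has to happen to the bonds in `[CH:1]#[N+:9][CH2-:7].C[C:2](C)=[CH2:8]>>C[C:2]1(C)[CH:1]=[N:9][CH2:7][CH2:8]1`?

The step drawn here, read from left to right, is a 1,3-dipolar cycloaddition of a nitrile ylide to an alkene.

Two bonds have to be made, C1-C2 and C7-C8, and none is broken. The ylide is a chain of three heavy atoms. C1, which bears one hydrogen, is triply bonded to N9, which carries a formal positive charge, and N9 is joined to C7, a methylene end with a formal negative charge. In the alkene, C2 bears two methyl groups and C8 is a methylene end; C2-C8 drops to a single bond. The triple bond of the ylide becomes a double bond. The product is a five-membered ring with no formal charge, in which the double bond runs from C1 to N9 and C2 carries both methyl groups.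

One level serves throughout, B3LYP-D3(BJ)/def2-SVP, and the energies are electronic; every structure stays as optimised in the gas phase; a solvent model changes the energy alone; every barrier is taken from the separated molecules. From the gas phase to a conductor-like polarizable continuum model of toluene this step's barrier goes from 7.8 kcal/mol to 9.3 kcal/mol: the change of medium shifts the barrier by +1.5 kcal/mol. Among the steps counted for the class, 166 in all, the same change of medium shifts the barrier by +1.0 kcal/mol in the median, and by +0.5 kcal/mol to +1.5 kcal/mol in eight of ten; this step belongs to those counted and lies at the upper edge of that span. As for a further step of this class, to get the barrier in the conductor-like model of toluene, add 1.0 kcal/mol to the one in the gas phase, the margin being 0.5 kcal/mol (so far does the span reach from its median); the margin is on the shift alone, not on how true the continuum model is. For the step at hand, 7.8 kcal/mol plus 1.0 kcal/mol gives 8.8 kcal/mol; the barrier computed in the conductor-like model of toluene is 9.3 kcal/mol, and that leaves 0.5 kcal/mol, inside the margin; without the 1.0 kcal/mol of the rule the gap is 1.5 kcal/mol.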